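`C[C:1](=[CH2:8])[C:6](Cl)=[CH2:7].c1coc([CH:3]=[O:9])n1`

Notes to self on one barrier and its many numbers. Start from the drawing. The aldehyde carbon C3 carries an oxazole ring and is double bonded to O9. On the other partner, the methylene end C7 sits next to C6, which bears the chlorine, and the methylene end C8 sits next to C1, which bears the methyl group. C1 and C6 are joined by a single bond in the drawn reactant.

The step as drawn: `C[C:1](=[CH2:8])[C:6](Cl)=[CH2:7].c1coc([CH:3]=[O:9])n1>>C[C:1]1=[C:6](Cl)[CH2:7][C@@H:3](c2ncco2)[O:9][CH2:8]1`.

The step drawn here, read from left to right, is a hetero-Diels-Alder reaction of a diene with a heterodienophile.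

Two bonds must form, C7-C3 and C8-O9. C6-C1 gains double-bond character. C7-C6, C1-C8 and C3-O9 each drop to a single bond. The product ring has six atoms, one of them oxygen.

The forecaster reasoned that a carbonyl is a poorer partner than an alkene because its double bond is strong. The oxazole ring was expected to activate the aldehyde somewhat by lowering its acceptor orbital. The step should be clearly exothermic, but it should release less than an all-carbon case because the carbonyl double bond is strong.

How high is the climb? To fix terms, energies are given in electronic energy at ωB97M-V/def2-TZVP//B3LYP-D3(BJ)/def2-SVP in the gas phase and a barrier is counted from the separated molecules, unless something else is named. The exo saddle point carries a 23.1 kcal/mol barrier at ωB97M-V/def2-TZVP//B3LYP-D3(BJ)/def2-SVP in the gas phase, in electronic energy, above the separated molecules.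

The blind forecast of 30.0 kcal/mol for the barrier in electronic energy above the separated molecules at ωB97M-V/def2-TZVP//B3LYP-D3(BJ)/def2-SVP in the gas phase lies 6.9 kcal/mol over the calculated value.

Now the same saddle point in other kinds of energy, with zero-point energy as the opening move. That correction gives a 24.4 kcal/mol barrier at ωB97M-V/def2-TZVP//B3LYP-D3(BJ)/def2-SVP in the gas phase, in electronic energy with zero-point energy, above the separated molecules.

The enthalpy of activation is the enthalpy of the saddle point minus that of the separated molecules: the electronic energy difference plus the zero-point, thermal and pressure-volume terms.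

Here the step has a 23.9 kcal/mol barrier at ωB97M-V/def2-TZVP//B3LYP-D3(BJ)/def2-SVP in the gas phase, in enthalpy, above the separated molecules. Free energy opens at a 37.2 kcal/mol barrier at ωB97M-V/def2-TZVP//B3LYP-D3(BJ)/def2-SVP in the gas phase, in free energy (harmonic, 1 atm), above the separated molecules. The low-mode treatment gives a 38.1 kcal/mol barrier at ωB97M-V/def2-TZVP//B3LYP-D3(BJ)/def2-SVP in the gas phase, in free energy (low modes after Grimme, 1 atm), above the separated molecules. Going over to the other standard state, the harmonic treatment has a 35.4 kcal/mol barrier at ωB97M-V/def2-TZVP//B3LYP-D3(BJ)/def2-SVP in the gas phase, in free energy (harmonic, 1 M), above the separated molecules. The low-mode treatment there has a 36.2 kcal/mol barrier at ωB97M-V/def2-TZVP//B3LYP-D3(BJ)/def2-SVP in the gas phase, in free energy (low modes after Grimme, 1 M), above the separated molecules.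

On to the level of theory, back in plain electronic energy. For the record, keeping the structures of the saddle point and of the minima on both sides as B3LYP-D3(BJ)/def2-SVP gave them, the barrier in electronic energy above the separated molecules in the gas phase is 17.6 kcal/mol at B3LYP-D3(BJ)/def2-SVP, 24.6 kcal/mol at B3LYP/6-31G(d), 19.9 kcal/mol at M06-2X/6-31G(d), 18.1 kcal/mol at PBE0-D3(BJ)/def2-TZVP and 23.1 kcal/mol at ωB97M-V/def2-TZVP.

Then the shifts, one functional at a time. Going through them in the same order, with B3LYP-D3(BJ)/def2-SVP as the reference, B3LYP/6-31G(d)//B3LYP-D3(BJ)/def2-SVP gives a barrier, counted from the separated molecules, that is 7.0 kcal/mol higher, in electronic energy in the gas phase. Next, with B3LYP-D3(BJ)/def2-SVP as the reference, M06-2X/6-31G(d)//B3LYP-D3(BJ)/def2-SVP gives a barrier, counted from the separated molecules, that is 2.3 kcal/mol higher, in electronic energy in the gas phase. Finally, with B3LYP-D3(BJ)/def2-SVP as the reference, PBE0-D3(BJ)/def2-TZVP//B3LYP-D3(BJ)/def2-SVP moves the barrier, counted from the separated molecules, by no more than 0.5 kcal/mol, in electronic energy in the gas phase: the two values count as about the same.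

That leaves where the step leads. The geometry's path ends with a reaction energy of -18.6 kcal/mol at B3LYP-D3(BJ)/def2-SVP in the gas phase, in electronic energy, between the minima at the two ends of the path. The same path shows a reaction energy of -21.9 kcal/mol at ωB97M-V/def2-TZVP//B3LYP-D3(BJ)/def2-SVP in the gas phase, in electronic energy, between the minima at the two ends of the path. The separated species show a reaction energy of -30.3 kcal/mol at ωB97M-V/def2-TZVP//B3LYP-D3(BJ)/def2-SVP in the gas phase, in electronic energy, between the separate, relaxed molecules of the two sides.

The blind forecast of -20.0 kcal/mol for the reaction energy in electronic energy between the separate, relaxed molecules of the two sides at ωB97M-V/def2-TZVP//B3LYP-D3(BJ)/def2-SVP in the gas phase lies 10.3 kcal/mol over the calculated value.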